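Notes to self on a four-centre exchange. What the forecaster could see: the two drawn reactants, the drawn product, the list of changing bonds, the level and the medium. What it did not see: any number from the calculation.

The reaction is `C#[C:6][O:1]C.C[C:2](N)=[O:7]>>C#[C:6][O:7][C@@:2](C)(N)[O:1]C`. The reactants are the alkynyl methyl ether `C#[C:6][O:1]C` and the amide `C[C:2](N)=[O:7]`, and there is one product, `C#[C:6][O:7][C@@:2](C)(N)[O:1]C`. Reading the drawings: O1-C2 forms, C6-O7 forms, O1-C6 breaks, and C2-O7 drops to a single bond. The reacting atoms C6, O7, C2 and O1 form a ring of four atoms at the transition state. C6 keeps its triple bond on both sides. C2 carries methyl, amino and two oxygens in the product.

Now the forecast. The forecaster reasoned that swapping one oxygen for another at the alkyne carbon inside so small a ring should be costly. It thought that both oxygens would have to sit on the same side of a carbon that should want to stay linear. The forecaster argued that the carbonyl double bond would have to be given up to a large degree, and that the amide would lose the conjugation of its nitrogen. The forecaster held that the amino lone pair should help a little by supporting positive character on C2. The forecaster judged that the product would be close in energy to the reactants, so it expected a central transition state. On those grounds it expected a barrier of the kind it thought usual for four-centre additions. For the geometry, the forecaster pictured both new bonds as partly made, and it guessed the alkyne carbon would be the more reactive site, so that its new bond should be the shorter of the two.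

Then the calculation, geometry to begin with. The calculation gives O1-C2 at 1.77 Å and C6-O7 at 1.47 Å and O1-C6 at 1.56 Å at the transition state. For the bookkeeping, bond orders are Wiberg bond orders in the IAO basis and charges are IAO charges, at B3LYP-D3(BJ)/def2-SVP on the data set's geometries. On how far each has come: O1-C2 stands at 50% of its change in bond order at the transition state, and C6-O7 stands at 72% of its change in bond order. For the breaking bond, O1-C6 stands at 42% of its change in bond order. The calculation also gives a bond order of 1.03 for C2-O7. Comparing the two forming bonds: at the transition state, O1-C2 is less advanced than C6-O7. As an overall figure, on average the three forming and breaking bonds stand at 55% of their change in bond order at the transition state.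

Energies next, with the convention stated once: what follows is electronic energy at B3LYP-D3/TZVP in the gas phase wherever nothing else is named, with each barrier counted from the separate reactants, each as the data set optimised it on its own. The energies are the RGD1 data set's own, at B3LYP-D3/TZVP; the set assigned the saddle point to this reaction with a trained classifier and reports no path followed from it at a DFT level; bond orders and charges are ours, at B3LYP-D3(BJ)/def2-SVP on the data set's geometries. The calculation gives a barrier of 60.4 kcal/mol in electronic energy at B3LYP-D3/TZVP in the gas phase (above the separate reactants, each as the data set optimised it on its own). Between the two sides it gives a reaction energy of 8.0 kcal/mol in electronic energy at B3LYP-D3/TZVP in the gas phase (between the molecules of the two sides, each as the data set optimised it on its own). For the way back it gives a reverse barrier of 52.4 kcal/mol in electronic energy at B3LYP-D3/TZVP in the gas phase (above the product as the data set optimised it on its own).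

Verdicts, item by item. On the barrier: the blind forecast of 52.0 kcal/mol for the barrier in electronic energy at B3LYP-D3/TZVP in the gas phase (above the separate reactants, each as the data set optimised it on its own) came out 8.4 kcal/mol too low. On where the saddle point sits: the blind forecast that the transition state would be central holds: the saddle point is central. On the bond to the amide carbon: the blind forecast of 1.92 Å for O1-C2 at the transition state came out 0.15 Å too long, which counts as a hit. On the bond to the alkyne carbon: the forecast of 1.86 Å for C6-O7 came out 0.39 Å too long.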